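Start with what sits on the reacting atoms, and you have the drawing to read it from: `C1COC(/[CH:3]=[CH:9]/[CH:4]=[CH:5]/COC[CH:2]=[CH2:1])O1>>C1COC([C@@H:3]2[CH2:1][C@@H:2]3COC[C@@H:5]3[CH:4]=[CH:9]2)O1`. C3 carries a five-membered ring with two oxygens, attached through the carbon between those oxygens. C3 and C9 share a double bond, C4 and C5 share another, and a single bond joins C9 to C4. C5 carries a chain of methylene, ether oxygen and methylene, and that chain ends on C2. C2 is double-bonded to C1, a methylene end.

Which bonds must change? You can count them yourself: two bonds form, C5-C2 and C3-C1. C4-C9 rises to a double bond, while C5-C4, C9-C3 and C2-C1 each drop to a single bond. The product as drawn holds a six-membered all-carbon ring fused to a five-membered ring containing one oxygen. The step drawn here, read from left to right, is an intramolecular Diels-Alder reaction.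

Where does the saddle point come from? It and the minima on both sides were optimised at B3LYP-D3(BJ)/def2-SVP, and every other level you meet today is a single point on those structures. At the saddle point the ring fusion is cis. Now, what does a change of level do to the barrier, and how high is the barrier at each level? Before any number, note that the level is B3LYP-D3(BJ)/def2-SVP in the gas phase and the energies are given in electronic energy, unless something else is named; a barrier is counted from the reactant at its lowest located minimum.

Take the dispersion term of the geometry's own level: at B3LYP-D3(BJ)/def2-SVP, in electronic energy, the D3(BJ) dispersion term lowers the barrier, counted from the reactant at its lowest located minimum, by 7.6 kcal/mol. Now a second functional on the same basis set: in electronic energy in the gas phase, the change from B3LYP-D3(BJ)/def2-SVP to ωB97X-D/def2-SVP//B3LYP-D3(BJ)/def2-SVP raises the barrier, counted from the reactant at its lowest located minimum, by 3.7 kcal/mol. Then a third functional with a new basis set: in electronic energy in the gas phase, the change from B3LYP-D3(BJ)/def2-SVP to M06-2X/6-311+G(d,p)//B3LYP-D3(BJ)/def2-SVP raises the barrier, counted from the reactant at its lowest located minimum, by 4.1 kcal/mol.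

Now the barriers themselves, in the same order of levels. The calculation opens with an 18.4 kcal/mol barrier in electronic energy above the reactant at its lowest located minimum at B3LYP-D3(BJ)/def2-SVP in the gas phase. Next comes a 26.0 kcal/mol barrier in electronic energy above the reactant at its lowest located minimum at B3LYP/def2-SVP//B3LYP-D3(BJ)/def2-SVP in the gas phase. Then you have a 22.0 kcal/mol barrier in electronic energy above the reactant at its lowest located minimum at ωB97X-D/def2-SVP//B3LYP-D3(BJ)/def2-SVP in the gas phase. The last single point gives a 22.5 kcal/mol barrier in electronic energy above the reactant at its lowest located minimum at M06-2X/6-311+G(d,p)//B3LYP-D3(BJ)/def2-SVP in the gas phase.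

And the two ends of the step? Again in the same order of levels, you start from a -38.8 kcal/mol reaction energy in electronic energy between the separate, relaxed molecules of the two sides at B3LYP-D3(BJ)/def2-SVP in the gas phase. Next comes a -33.1 kcal/mol reaction energy in electronic energy between the separate, relaxed molecules of the two sides at B3LYP/def2-SVP//B3LYP-D3(BJ)/def2-SVP in the gas phase. Then you have a -47.3 kcal/mol reaction energy in electronic energy between the separate, relaxed molecules of the two sides at ωB97X-D/def2-SVP//B3LYP-D3(BJ)/def2-SVP in the gas phase. The last single point gives a -40.6 kcal/mol reaction energy in electronic energy between the separate, relaxed molecules of the two sides at M06-2X/6-311+G(d,p)//B3LYP-D3(BJ)/def2-SVP in the gas phase.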